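`O=[C:6]=[CH:1]C(F)(F)F.CC(C)[CH:5]=[O:3]>>CC(C)[C@H:5]1[C@H:1](C(F)(F)F)[C:6](=O)[O:3]1`

`O=[C:6]=[CH:1]F.CC(C)[CH:5]=[O:3]>>CC(C)[C@H:5]1[C@H:1](F)[C:6](=O)[O:3]1`

The two reactions drawn here belong to one class: read from left to right, each is a [2+2] cycloaddition of a ketene with a carbonyl compound to a beta-lactone.

The single change between the two structures is the group on C1: the trifluoromethyl member carries a trifluoromethyl group there, bonded through its carbon, and the fluoro member carries a fluorine atom. In each member one partner is a ketene, a chain of three atoms in which C1, bearing one hydrogen and the varied group, is doubly bonded to C6, and C6 is doubly bonded to an oxygen atom. The other partner, common to both members, is an aldehyde: C5 bears one hydrogen and an isopropyl group and is doubly bonded to O3. Two bonds form in both reactions, C1-C5 and C6-O3. C1-C6 drops to a single bond, and so does C5-O3. The varied group stands directly on C1, one of the four reacting atoms and an atom that gains a bond. Each product is a four-membered ring of C1, C5, O3 and C6. In it C6 keeps its oxygen as a carbonyl group outside the ring, C5 holds the isopropyl group, and C1 holds the trifluoromethyl group in the one product and the fluorine atom in the other.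

Either member's barrier starts from the separated molecules; no structure is optimised anew in the solvent model: the geometries are the gas-phase ones; the kind of energy and the level stay the same throughout: electronic energy, at B3LYP-D3(BJ)/def2-SVP; gaps of 1.0 kcal/mol or less are left uncalled.

In the gas phase one finds a barrier of 17.4 kcal/mol for the trifluoromethyl member and of 8.0 kcal/mol for the fluoro member; the gap is 9.4 kcal/mol, and the lower barrier is the fluoro member's.

In a conductor-like polarizable continuum model of toluene the calculation gives 17.0 kcal/mol for the trifluoromethyl member and 7.9 kcal/mol for the fluoro member; the gap is 9.1 kcal/mol, and the lower barrier is the fluoro member's.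

The change from the gas phase to the conductor-like model of toluene moves the trifluoromethyl member's barrier by -0.4 kcal/mol and the fluoro member's by -0.1 kcal/mol; the gap between the two, counted as the fluoro member's barrier less the trifluoromethyl member's, changes from -9.4 kcal/mol to -9.1 kcal/mol, by 0.3 kcal/mol.

Over 458 counted pairs, made of 356 reactions of this class, a single barrier moves by a median of 0.5 kcal/mol, the gap of a pair by a median of 0.3 kcal/mol, signs left aside; eight of ten gaps keep within 0.7 kcal/mol; counted over the 335 pairs whose gap is called in the gas phase: the same order in the conductor-like model of toluene in 318, the other order in none, too close to call in 17; this pair is one of those counted.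

Turning to a further pair of the class, the gap in the conductor-like model of toluene is estimated as the gap in the gas phase, plus or minus 0.7 kcal/mol in eight cases of ten; a barrier by itself moves by 0.5 kcal/mol in the median, more than a gap (0.3 kcal/mol) but less than twice as far; what is counted is how the change of medium carries through a pair, not the error of the continuum model.

This pair's gap moves by 0.3 kcal/mol, within the 0.7 kcal/mol that eight of ten keep; the order of the two holds, with the fluoro member the lower in the gas phase as in the conductor-like model of toluene.

How often such an estimate holds was counted on some computed cases of the class; for further cases it may hold less often.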